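`COC[C@@H:5](C)[c:2]1[n:8][o:3][c:7](=O)[o:4]1`

A: Ring carbon C2 carries C5, a secondary carbon with a methyl group and a methoxymethyl group on it. Beside C2 sit N8, which is tied to O3, and O4, which is tied to C7. C7 also bears a carbonyl oxygen and closes the ring through O3. The ring has five atoms.

B: Show me the whole step as drawn.

A: Here it is: `COC[C@@H:5](C)[c:2]1[n:8][o:3][c:7](=O)[o:4]1>>COC[C@@H:5](C)[N:8]=[C:2]=[O:4].O=[C:7]=[O:3]`. As drawn, from left to right, this step is a loss of carbon dioxide from a dioxazolone to an isocyanate (the Lossen type).

B: Which bonds change?

A: C5-N8 forms, and C5-C2, N8-O3 and C7-O4 break. C7 leaves with O3 and its carbonyl oxygen as carbon dioxide, and C2 keeps O4 and N8 in the isocyanate.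

B: What would one forecast from the structures alone?

A: The forecaster reasoned that N8-O3 was the weak link of the ring. It expected the cleavage of that bond to lead at one saddle point. The shift of C5 and the loss of carbon dioxide should then come within the same descent, which would make a profile of two stages.

B: And the migration itself?

A: C5 should bridge C2 and N8, so C5-C2 and C5-N8 were expected to change together. The transition state should be central, with N8-O3 stretched and the shift of C5 in its beginnings. The forecaster reasoned that the stable products would keep the barrier moderate.

B: Then walk me along the path from the reactant end.

A: What follows is electronic energy at B3LYP-D3(BJ)/def2-SVP in the gas phase wherever nothing else is named, with each barrier counted from the minimum at the reactant end of the path. By bond order is meant the Wiberg bond order in the IAO basis, by charge the IAO charge. Look at the ring bonds N8-O3 and C7-O4: at 24% of the stretch of the path in which the bonds change the electronic energy at B3LYP-D3(BJ)/def2-SVP in the gas phase is 32.2 kcal/mol above the minimum at the reactant end of the path, with C5-N8 at 2.32 Å (bond order 0.05), C5-C2 at 1.54 Å (0.90), N8-O3 at 1.76 Å (0.61), C7-O4 at 1.96 Å (0.37). The forecast that the cleavage of N8-O3 would lead does not hold at this point of the path: C7-O4 is further broken.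

B: Where does the transition state lie?

A: The transition state comes at 36% of the stretch of the path in which the bonds change. The blind forecast that the transition state would be central holds: judged by how far the bond changes have come at the transition state, 45% on average (under 40% early, over 60% late), the transition state is central; the per cent of the stretch says where it lies on the way, which is another measure.

B: How high is it?

A: The calculation gives a barrier in electronic energy above the minimum at the reactant end of the path at ωB97M-V/def2-TZVP//B3LYP-D3(BJ)/def2-SVP in the gas phase that comes to 40.9 kcal/mol. Beside it stands a barrier in electronic energy above the minimum at the reactant end of the path at B3LYP-D3(BJ)/def2-SVP in the gas phase that comes to 36.5 kcal/mol. The blind forecast of 32.0 kcal/mol for the barrier in electronic energy above the minimum at the reactant end of the path at B3LYP-D3(BJ)/def2-SVP in the gas phase came out 4.5 kcal/mol too low.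

B: Do the bonds change together or one after the other?

A: Along the path N8-O3 changes before C5-N8, and along the path C5-C2 lags behind C7-O4.

B: What of the two bonds at C5?

A: C5-C2 is half changed at 57% of the stretch of the path in which the bonds change, and C5-N8 is half changed at 67% of that stretch. For this pair, the blind forecast that the two bonds would change together along the path has the numbers leaning against it: they put C5-C2 ahead, though not by enough on every measure for a firm call.

B: And the shape of the profile?

A: The forecast that the path would run in two stages does not hold: the path has a single stage.

B: What does C5 look like between C2 and N8 past the saddle point?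

A: Look at C5-N8 and C5-C2: at 74% of the stretch of the path in which the bonds change the electronic energy at B3LYP-D3(BJ)/def2-SVP in the gas phase is 7.9 kcal/mol above the minimum at the reactant end of the path, with C5-N8 at 1.85 Å (bond order 0.58), C5-C2 at 1.92 Å (0.25), N8-O3 at 2.54 Å (0.00), C7-O4 at 2.52 Å (0.02). The point at 74% of that stretch is not the path's end: its energy stands 53.5 kcal/mol above the minimum at the product end of the path. The step has a reaction energy of -45.6 kcal/mol in electronic energy between the minima at the two ends of the path at B3LYP-D3(BJ)/def2-SVP in the gas phase.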